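`[CH3:3][OH:8].C[C@H](c1ccoc1)[CH:5]=[O:9]>>[CH2:3]=[O:8].C[C@H](c1ccoc1)[CH2:5][OH:9]`

`[CH3:3][OH:8].C[C@H](C1OCCO1)[CH:5]=[O:9]>>[CH2:3]=[O:8].C[C@H](C1OCCO1)[CH2:5][OH:9]`

Read from left to right, both reactions drawn here are of one class: each is an uncatalysed transfer of two hydrogens from an alcohol to a carbonyl group.

Same in the 3-furyl member and the 1,3-dioxolan-2-yl member: the alcohol is methanol, with H8 on O8 and H3 on C3, and the carbonyl partner is an aldehyde with C5 as its carbonyl carbon and O9 as its carbonyl oxygen. Two bonds form, H3-C5 and H8-O9. Two bonds break, H3-C3 and O8-H8. C3-O8 rises to a double bond and C5-O9 drops to a single bond. C5 is bonded to one further carbon, which carries a methyl group, one hydrogen and the group that differs. That group is the one change between the members. In the 3-furyl member it is a furan ring, five atoms with one oxygen, joined through a ring carbon that has no bond to the ring oxygen. In the 1,3-dioxolan-2-yl member it is a saturated five-membered ring of two oxygens and three carbons, joined through the ring carbon between the two oxygens. Either group sits on the carbon next to C5, and neither that carbon nor the group takes part in any bond that forms or breaks. The products are formaldehyde, from C3 and O8, and a primary alcohol with the former H3 on C5 and the former H8 on O9.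

Each structure is the one optimised at B3LYP-D3(BJ)/def2-SVP, whatever the level of its energy; for either member a barrier is the height above the separated molecules; which barrier is the lower is said only for gaps over 1.0 kcal/mol; all barriers here are electronic energies in the gas phase.

At B3LYP-D3(BJ)/def2-SVP the barrier is 20.9 kcal/mol for the 3-furyl member and 19.4 kcal/mol for the 1,3-dioxolan-2-yl member, a gap of 1.5 kcal/mol with the 1,3-dioxolan-2-yl member as the lower.

The 3-furyl member's barrier stands at 29.8 kcal/mol and the 1,3-dioxolan-2-yl member's at 28.8 kcal/mol at ωB97M-V/def2-TZVP, a gap of 1.0 kcal/mol: too close to call.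

The change from B3LYP-D3(BJ)/def2-SVP to ωB97M-V/def2-TZVP moves the 3-furyl member's barrier by +8.9 kcal/mol and the 1,3-dioxolan-2-yl member's by +9.4 kcal/mol; the gap between the two, counted as the 1,3-dioxolan-2-yl member's barrier less the 3-furyl member's, changes from -1.5 kcal/mol to -1.0 kcal/mol, by 0.5 kcal/mol.

Over 250 counted pairs, made of 226 reactions of this class, a barrier's move has a median size of 9.1 kcal/mol, a gap's move one of 0.4 kcal/mol, and eight of ten gaps move by no more than 0.8 kcal/mol; the order that is called at B3LYP-D3(BJ)/def2-SVP, in 136 pairs, stands at ωB97M-V/def2-TZVP in 101, is turned round in none and is too close to call in 35; the count holds this pair too.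

As for a further pair of this class, the gap at ωB97M-V/def2-TZVP is usually found within 0.8 kcal/mol of the gap at B3LYP-D3(BJ)/def2-SVP; a single barrier is another matter: its median move, 9.1 kcal/mol, is at least twice the gap's, 0.4 kcal/mol; none of these numbers says how accurate either level is.

Here the gap moves by 0.5 kcal/mol and so lies within the 0.8 kcal/mol that eight of ten keep; and the order that is called at B3LYP-D3(BJ)/def2-SVP cannot be called at ωB97M-V/def2-TZVP.

How often such an estimate holds was counted on some computed cases of the class; for further cases it may hold less often.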